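`C[C:1](C)=[CH:10]F.Fc1ccc([C:4](=[O:2])[O:9][OH:8])cc1>>C[C:1]1(C)[C@H:10](F)[O:8]1.Fc1ccc([C:4]([OH:2])=[O:9])cc1`

`C[C:1](C)=[CH:10][N+](=O)[O-].Fc1ccc([C:4](=[O:2])[O:9][OH:8])cc1>>C[C:1]1(C)[C@@H:10]([N+](=O)[O-])[O:8]1.Fc1ccc([C:4]([OH:2])=[O:9])cc1`

Each of the two reactions drawn here, read from left to right, is an epoxidation of an alkene by a peracid (the Prilezhaev reaction).

One group changes between the two structures: C10 bears a fluorine atom in the fluoro member and a nitro group in the nitro member. Note for later: that group stands directly on C10, an alkene carbon that ends up bonded to oxygen, so the change sits on a reacting atom. The rest of the alkene is shared. C1 carries two methyl groups, C10 carries one hydrogen besides the varied group, and a double bond joins C1 and C10.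

The oxidant is the same peracid in both members. Its aromatic ring has a fluorine atom para to C4, and this ring fluorine stays put and plays no part in the comparison. C4 holds the carbonyl oxygen O2 and the chain O9-O8-H8.

Bond changes, same for both members: C1-O8 forms and C10-O8 forms, and C1-C10 drops to a single bond. O8-O9 breaks, O8-H8 breaks, and H8-O2 forms. On the acid side, C4-O2 drops to a single bond and O9-C4 rises to a double bond.

Products: each alkene becomes an epoxide, a three-membered ring of two carbons and one oxygen, with the two methyl groups on one ring carbon and the varied group and a hydrogen on the other. The peracid becomes para-fluorobenzoic acid in both members.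

The numbers compared are electronic energies at B3LYP-D3(BJ)/def2-SVP; one set of geometries, from the gas phase, serves both media; the two barriers have one kind of zero: the separated molecules; two barriers that lie 1.0 kcal/mol or less apart count as too close to call. The fluoro member's barrier stands at 9.2 kcal/mol and the nitro member's at 14.8 kcal/mol in the gas phase; the gap is 5.6 kcal/mol, and the lower barrier is the fluoro member's. In a conductor-like polarizable continuum model of toluene one finds a barrier of 8.2 kcal/mol for the fluoro member and of 14.5 kcal/mol for the nitro member; the fluoro member's is the lower by 6.3 kcal/mol. The fluoro member's barrier moves by -1.0 kcal/mol from the gas phase to the conductor-like model of toluene, the nitro member's by -0.3 kcal/mol; taken as the nitro member's barrier less the fluoro member's, the gap is +5.6 kcal/mol in the gas phase and +6.3 kcal/mol in the conductor-like model of toluene, a move of 0.7 kcal/mol. With 549 pairs of 402 reactions of this class counted, a gap moves by 0.3 kcal/mol in the median where a barrier moves by 0.8 kcal/mol (sizes alone), and by 0.7 kcal/mol or less in eight pairs of ten; of the 388 pairs whose gap is called in the gas phase, the order is kept in the conductor-like model of toluene by 357, turned round by none and too close to call for 31; this pair is among those counted. If a further pair of this class is in question, the gap in the conductor-like model of toluene is estimated as the gap in the gas phase, plus or minus 0.7 kcal/mol in eight cases of ten; a single barrier is another matter: its median move, 0.8 kcal/mol, is at least twice the gap's, 0.3 kcal/mol; these numbers leave aside how near the continuum model comes to the truth. This pair's gap moves by 0.7 kcal/mol, within the 0.7 kcal/mol that eight of ten keep; and the order stands: the lower barrier is the fluoro member's in the gas phase and in the conductor-like model of toluene.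

How often such an estimate holds was counted on some computed cases of the class; for further cases it may hold less often.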